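The bonds to be made and broken stand in `C[S@:5]([CH2:4][C:7](C(F)(F)F)=[CH2:3])=[O:2]>>C[S:5][O:2][CH2:3][C:7](C(F)(F)F)=[CH2:4]`: C3-O2 forms, and C4-S5 breaks. The step drawn here, read from left to right, is a [2,3]-sigmatropic rearrangement of an allylic sulfoxide or selenoxide (the Mislow-Evans type).

One neutral molecule stands on each side of the arrow, and the two are isomers. The reactant is an open-chain sulfoxide. As drawn, S5 carries a methyl group, the oxygen O2 through a double bond, and the methylene carbon C4, and the drawing specifies the configuration at this sulfur. C4 is joined to C7, the middle carbon of the allyl unit. C7 bears a trifluoromethyl group and is doubly bonded to C3, a terminal methylene carbon with two hydrogens. The allyl unit therefore runs from C4 through C7 to C3, with sulfur attached at the C4 end and the C3 end free of any substituent.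

The new bond C3-O2 and the lost bond C4-S5 lie at opposite ends of this unit, with C7 between them. C7-C4 rises to a double bond, C3-C7 drops to a single bond, and S5-O2 drops to a single bond. The methyl group on S5 and the trifluoromethyl group on C7 are carried through the step with their bonds as drawn. At the saddle point the reacting atoms form a ring of five atoms.

The product `[CH2:4]=[C:7]([CH2:3][O:2][S:5]C)C(F)(F)F` is an open-chain sulfenate ester: O2 now links S5 to C3, S5 bears the methyl group and O2, and C4 is the terminal methylene carbon of the new alkene.

Geometries from B3LYP-D3(BJ)/def2-SVP; on them electronic energies in the gas phase, barriers from the reactant at its lowest located minimum. From B3LYP-D3(BJ)/def2-SVP to ωB97M-V/def2-TZVP this step's barrier goes from 13.3 kcal/mol to 25.1 kcal/mol: by +11.8 kcal/mol. Eight of ten of the 114 steps of its class computed alike show a move between +7.4 kcal/mol and +13.5 kcal/mol, with a median of +12.1 kcal/mol: this step lies inside that span. What to allow for on a next step of this class computed alike: 4.7 kcal/mol around the barrier at B3LYP-D3(BJ)/def2-SVP with the class's median added, as in eight of ten or more of these steps. For this step too the sum came within the allowance: 25.4 kcal/mol, 0.3 kcal/mol from its barrier at ωB97M-V/def2-TZVP; with nothing added the two barriers lie 11.8 kcal/mol apart; this step is one of the 114 steps counted.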